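`C[C:5](/[CH:8]=[C:2](/C1CCC1)[CH:1]=[CH2:3])=[C:6]=O`

One bond has to be made, C6-C3, and none has to be broken outright, in the reaction `C[C:5](/[CH:8]=[C:2](/C1CCC1)[CH:1]=[CH2:3])=[C:6]=O>>C[C:5]1=[CH:8][C:2](C2CCC2)=[CH:1][CH2:3][C:6]1=O`. As drawn, from left to right, this step is a six-electron ring closure of a dienylketene to a cyclohexa-2,4-dienone. In the reactant, C6 is the central carbon of the ketene unit, doubly bonded to C5 and to the oxygen, and C5 carries the methyl group. C3 is the methylene end of the carbon chain and is doubly bonded to C1, while C2 carries the cyclobutyl group. Between C6 and C3 the chain runs through C5, C8, C2 and C1, so the new bond joins the two ends of that chain.

The product contains a six-membered carbon ring with a ketone group and two carbon-carbon double bonds, and the four-membered ring stands on it as a substituent. In the product, C6 is bonded to C5, to C3 and to the oxygen. C3 is a methylene carbon on both sides of the reaction, and the methyl group stays on C5. The drawings also require a shift of the double bonds. C6-C5 drops to a single bond, C8-C2 drops to a single bond and C1-C3 drops to a single bond. C5-C8 rises to a double bond and C2-C1 rises to a double bond.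

The level is B3LYP-D3(BJ)/def2-SVP in the gas phase and the energies are given in electronic energy, unless something else is named; a barrier is counted from the minimum at the reactant end of the path. For the bonds, the charges are IAO charges and the bond orders are of Wiberg's kind, in the IAO basis. Along the path the atoms to watch are C6 and C3, and in the calculation at 2% of the stretch of the path in which the bonds change the electronic energy at B3LYP-D3(BJ)/def2-SVP in the gas phase is 3.0 kcal/mol above the minimum at the reactant end of the path, with C6-C3 at 2.60 Å (bond order 0.07). Where does the transition state lie? The transition state lies at 38% of the stretch of the path in which the bonds change. How high is that saddle point? The calculation gives a barrier in electronic energy above the minimum at the reactant end of the path at B3LYP-D3(BJ)/def2-SVP in the gas phase that comes to 6.5 kcal/mol. Beside it stands a barrier in electronic energy above the minimum at the reactant end of the path at ωB97M-V/def2-TZVP//B3LYP-D3(BJ)/def2-SVP in the gas phase that comes to 10.1 kcal/mol. How far has the bond change come at the saddle point? Judged by how far the bond change has come at the transition state, 26% (under 40% early, over 60% late), the transition state is early; the per cent of the stretch says where it lies on the way, which is another measure. The path has a single stage. On the descent the bond to look at is again C6-C3: at 51% of the stretch of the path in which the bonds change the electronic energy at B3LYP-D3(BJ)/def2-SVP in the gas phase is 4.9 kcal/mol above the minimum at the reactant end of the path, with C6-C3 at 2.10 Å (bond order 0.44). The point at 51% of that stretch is not the path's end: its energy stands 39.9 kcal/mol above the minimum at the product end of the path. The step has a reaction energy of -35.0 kcal/mol in electronic energy between the minima at the two ends of the path at B3LYP-D3(BJ)/def2-SVP in the gas phase.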